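Take the groups as you read them off the drawing: `[CH:1]#[N+:4][O-:2].COC(=O)[C:6]#[C:3]C(F)(F)F>>COC(=O)[c:6]1[o:2][n:4][cH:1][c:3]1C(F)(F)F`. The step drawn here, read from left to right, is a 1,3-dipolar cycloaddition of a nitrile oxide to an alkyne.

Start with the nitrile oxide. What does it carry at its reacting atoms? C1 bears one hydrogen and no other group, and a triple bond joins it to N4, which has the formal positive charge. O2 is attached to N4 by a single bond and has the formal negative charge.

Now the alkyne. What sits on its two carbons? C6 bears the ester group, a methyl ester attached through its carbonyl carbon. C3 bears the trifluoromethyl group. The triple bond C3-C6 links them, and each of these carbons has exactly one substituent.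

Which atoms have to meet? Follow the labels across the arrow. The carbon of the nitrile oxide pairs with the alkyne carbon that holds the trifluoromethyl group, and the oxygen pairs with the alkyne carbon that holds the ester group. Two bonds form: C1-C3 and O2-C6.

What becomes of the bonds already there? C1-N4 is a triple bond on the left and a ring bond on the right. C3-C6 makes the same change, from triple bond to ring bond. N4 and O2 stay joined, by a bond drawn single on both sides.

What shape do the reacting atoms take at the saddle point? There, C1, C3, C6, O2 and N4 form a ring of five atoms.

The product is a neutral five-membered ring, with O2 and N4 adjacent as its two heteroatoms. C6 holds the ester group, C3 holds the trifluoromethyl group and C1 keeps its hydrogen.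

Both barriers count from the separated molecules, at B3LYP-D3(BJ)/def2-SVP, with geometries and harmonic frequencies of that level, as ideal gases at 298.15 K and 1 atm each; in this class two molecules meet at the saddle point. The Gibbs free energy of activation is the electronic barrier plus the changes in zero-point energy and thermal enthalpy, plus the entropy term, which is minus the temperature times the change in entropy. This reaction's barrier: 6.4 kcal/mol in electronic energy, 19.8 kcal/mol in free energy; the correction is +13.4 kcal/mol. The entropy term alone comes to +13.1 kcal/mol: at the saddle point two molecules move as one unit, and free motion has turned into vibration. Four in five of 118 counted reactions of the class show a correction from +11.8 kcal/mol to +15.2 kcal/mol, median +13.4 kcal/mol; here it lies inside that range. For a further reaction of the class: its electronic barrier plus 13.4 kcal/mol, margin 1.8 kcal/mol: enough in at least four of five counted reactions. 6.4 kcal/mol plus 13.4 kcal/mol makes 19.8 kcal/mol; computed: 19.8 kcal/mol; the gap, 0.0 kcal/mol, lies inside the margin.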